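Take a look with me at the step as drawn: `Clc1ccc(-c2cccc[n:9]2)cc1.[CH2:3]1[O:7][O:4]1>>Clc1ccc(-c2cccc[n+:9]2[O-:7])cc1.[CH2:3]=[O:4]`. The step drawn here, read from left to right, is an oxidation of a pyridine at nitrogen to its N-oxide by a dioxirane.

What sits at the nitrogen? On the left you have two six-membered rings joined by a single bond, a pyridine and a benzene ring, and the chlorine stands on the benzene ring, para to that link. N9 is the pyridine nitrogen: it carries no hydrogen and no substituent, and both of its ring neighbours are carbons. One of those carbons bears the chlorophenyl group, and the other bears a hydrogen.

And the partner? It is a three-membered ring of one carbon and two oxygens. You find C3 there with its two hydrogens, bonded to O7 and to O4, and O7 and O4 are bonded to each other.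

What is new on the product side? You see one new bond: N9-O7 forms, between the pyridine nitrogen and the oxygen O7. Which bonds are gone? There are two: O7-O4 breaks and O7-C3 breaks. O7 passes from the partner's ring to N9.

What do you have on the right, then? One product is the N-oxide, with a formal positive charge on N9 and a formal negative charge on O7. The other is formaldehyde, built from C3, its two hydrogens and O4, and O4-C3 rises to a double bond.

The comparison is of electronic energies in the gas phase; reaction energies are differences between the separate, relaxed molecules of the two sides; one set of geometries, optimised at B3LYP-D3(BJ)/def2-SVP, serves both levels. This step's reaction energy is -30.8 kcal/mol at B3LYP/def2-SVP and -32.1 kcal/mol at B3LYP-D3(BJ)/def2-SVP, a shift of -1.3 kcal/mol. Among the 36 steps counted for this class, the median shift is -0.7 kcal/mol, with eight of ten between -1.3 kcal/mol and -0.3 kcal/mol; among those counted, this step lies at the lower end of that span. With a further step of this class in hand, the estimate of the reaction energy at B3LYP-D3(BJ)/def2-SVP is the value at B3LYP/def2-SVP less 0.7 kcal/mol; 0.6 kcal/mol is the margin, as far as that span reaches from the median; such a margin covers the move from one level to the other and says nothing of the error left at the second; the margin, 0.6 kcal/mol, is more than half of the median's 0.7 kcal/mol: the rule tells which way the reaction energy shifts rather than by how much. On this step: -30.8 kcal/mol less 0.7 kcal/mol gives -31.5 kcal/mol; the value computed at B3LYP-D3(BJ)/def2-SVP is -32.1 kcal/mol, a gap of 0.6 kcal/mol, inside the margin; the rule aside, 1.3 kcal/mol separates the value at B3LYP/def2-SVP from the value at B3LYP-D3(BJ)/def2-SVP.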